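Student: How high is the barrier when `CC(N)CC(N)=O` rearranges to `[H]/N=C(\C)CC(N)O`, and what does the transition state look like?

Let us begin with what a forecaster could see and what was hidden. Visible were the two drawn structures, the list of bonds that change, the method and the medium. Hidden was every number of the calculation. The labelled reaction is `C[CH:9](C[C:6](N)=[O:2])[NH2:8]>>[H]/[N:8]=[C:9](\C)C[CH:6](N)[OH:2]`. Reading the drawing, C9 carries a methyl group, the hydrogen H9 and the amine nitrogen N8, and one methylene group separates C9 from the amide carbon C6. Between reactant and product, C9-H9 breaks and C6-H9 forms. Likewise N8-H8 breaks and O2-H8 forms. In the drawn product C9-N8 rises to a double bond, and C6-O2 drops to a single bond. The six reacting atoms form a ring at the transition state.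

Now the reasoning from the structures alone. The forecaster judged that handing H9 from C9 to C6 would be the difficult part. It reasoned that a single methylene between the two carbons would force H9 to bridge a tight arrangement with bent partial bonds. The forecaster thought that the amide carbon would be a reluctant receiver of H9, since the amide nitrogen already feeds the carbonyl group. On both counts a very high barrier was expected. The forecaster argued that turning an amide and an amine into the product's groups should cost energy, so the transition state was expected to be late. The forecaster expected C6-H9 to be still somewhat long at the transition state. The forecaster reasoned that the carbonyl oxygen would be a weak base, so N8-H8 was expected to be moderately stretched and still unbroken.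

Next, what the calculation gives for the geometry. The saddle point shows C6-H9 at 1.36 Å and O2-H8 at 1.79 Å and C9-H9 at 1.79 Å and N8-H8 at 1.04 Å at the transition state. A word on terms: by bond order is meant the Wiberg bond order in the IAO basis, by charge the IAO charge, at B3LYP-D3(BJ)/def2-SVP on the data set's geometries. On how far the two bonds to H9 have come: C9-H9 has made 73% of its change in bond order at the transition state, and C6-H9 has made 60% of its change in bond order. For the two bonds to H8 the calculation finds that N8-H8 has made 15% of its change in bond order, and O2-H8 has made 12% of its change in bond order. For all four, on average the four forming and breaking bonds stand at 40% of their change in bond order. The two heavy-atom bonds of the ring show a bond order of 1.43 for C9-N8 and a bond order of 1.36 for C6-O2. The moving hydrogen carries a charge of -0.08 e on H9, and the oxygen carries a charge of -0.62 e on O2.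

Now we need energies, and a convention for them: what follows is electronic energy at B3LYP-D3/TZVP in the gas phase wherever nothing else is named, with each barrier counted from the reactant as the data set optimised it on its own. The energies are the RGD1 data set's own, at B3LYP-D3/TZVP; the set assigned the saddle point to this reaction with a trained classifier and reports no path followed from it at a DFT level; bond orders and charges are ours, at B3LYP-D3(BJ)/def2-SVP on the data set's geometries. For the forward direction the calculation gives a 71.3 kcal/mol barrier in electronic energy at B3LYP-D3/TZVP in the gas phase (above the reactant as the data set optimised it on its own). The two sides differ by a reaction energy of 25.5 kcal/mol in electronic energy at B3LYP-D3/TZVP in the gas phase (between the molecules of the two sides, each as the data set optimised it on its own). For the way back the calculation gives a 45.8 kcal/mol reverse barrier in electronic energy at B3LYP-D3/TZVP in the gas phase (above the product as the data set optimised it on its own).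

That leaves the verdicts, item by item. On the height: the blind forecast of 60.0 kcal/mol for the barrier in electronic energy at B3LYP-D3/TZVP in the gas phase (above the reactant as the data set optimised it on its own) came out 11.3 kcal/mol too low. On where the saddle point stands: the blind forecast that the transition state would be late does not hold: the saddle point is early. On the new bond to carbon: the blind forecast of 1.40 Å for C6-H9 at the transition state came out 0.04 Å too long, which counts as a hit. On the bond from nitrogen to H8: the forecast of 1.28 Å for N8-H8 came out 0.24 Å too long.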